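`c1c([c:3]c(c(N2CC(=O)NS2(=O)=O)c1)OC[CH:4]=[CH2:9])-c1ccc[nH]1`

How far apart do C3 and C4 stand at the transition state of this step? Let us put it on the board and take it slowly: `c1c([c:3]c(c(N2CC(=O)NS2(=O)=O)c1)OC[CH:4]=[CH2:9])-c1ccc[nH]1>>[nH]1cccc1-c1ccc(c2OC[C@H:4]([c:3]21)[CH2:9])N1S(NC(=O)C1)(=O)=O`. The drawing shows a five-membered ring closure by an aryl radical onto an allyl group.

We read the left side atom by atom. C3 is a carbon of the benzene ring that carries no hydrogen and holds the unpaired electron. One neighbour of C3 bears the pyrrole ring, and the other bears the oxygen of the allyl group. That oxygen is joined to a methylene group, the methylene group is joined to C4, and C4 is doubly bonded to the terminal carbon C9.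

On the right side, C4-C3 forms and C9-C4 falls to a single bond, and C9 carries the unpaired electron. We see no bond break in the drawing.

What is open? How long are C4-C3 and C9-C4 at the saddle? How large is the barrier, and where does the step finish?

On the board we write a C9-C4 distance of 1.33 Å at the reactant end of the path. Beside it go a C4-C3 distance of 2.27 Å in the transition state and a C9-C4 distance of 1.35 Å at the transition state. Then come a C4-C3 distance of 1.52 Å in the path's last minimum and a C9-C4 distance of 1.49 Å at the product end of the path.

We turn to the energies, and here counting starts at the reactant-side minimum, with gas-phase free energy (Grimme's treatment of low modes, 298 K, 1 atm). Both energies and geometries were obtained with a neural network potential named OrbMol v2. How high is the climb? The computation finds a barrier of 2.6 kcal/mol. And where does the step finish? We close with a -31.9 kcal/mol reaction energy, between the two end minima. A single initial conformer stands behind the barrier. The potential approximates ωB97M-V in def2-TZVPD.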